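`CN1[CH2:8][C:9](c2ccc([N+](=O)[O-])cc2)=[C:3](C)[CH2:7]1>>Cn1[cH:8][c:9](-c2ccc([N+](=O)[O-])cc2)[c:3](C)[cH:7]1.[H][H]`

`CN1[CH2:8][C:9](Oc2ccccc2)=[C:3](C)[CH2:7]1>>Cn1[cH:8][c:9](Oc2ccccc2)[c:3](C)[cH:7]1.[H][H]`

As drawn, from left to right, either reaction is a loss of dihydrogen from a five-membered ring (a 1,4-elimination across the ring).

Both the 4-nitrophenyl member and the phenoxy member share one core: a five-membered ring of one nitrogen and four carbons, with a methyl group on the nitrogen, a methyl group on C3 and a ring double bond between C9 and C3. The nitrogen is bonded to C8 and C7, and each of these two ring carbons carries two hydrogens. The reacting hydrogens are H8 on C8 and H7 on C7. In both reactions the H8-C8 bond breaks, the C7-H7 bond breaks, and the new H8-H7 bond forms. The ring bonds change as well: C9-C3 drops to a single bond, while C8-C9 and C3-C7 each rise to a double bond.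

The one group that differs sits on C9. In the 4-nitrophenyl member, C9 is bonded directly to a benzene ring, and that ring has a nitro group para to the attachment point. In the phenoxy member, C9 is bonded to an oxygen, and that oxygen carries an unsubstituted phenyl ring. C9 is bonded to C8, the carbon that gives up H8, and C3 separates it from C7, the carbon that gives up H7. The group's own bonds are drawn unchanged. Each reaction gives dihydrogen, made from H8 and H7, and a pyrrole that keeps both methyl groups and the group on C9.

Each structure is the one optimised at B3LYP-D3(BJ)/def2-SVP, whatever the level of its energy; every barrier below is an electronic energy in the gas phase; either member's barrier starts from the reactant at its lowest located minimum; a gap is called only where it is larger than 1.0 kcal/mol.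

At M06-2X/def2-TZVP the barrier is 48.7 kcal/mol for the 4-nitrophenyl member and 50.9 kcal/mol for the phenoxy member: the 4-nitrophenyl member has the lower barrier, by 2.2 kcal/mol.

At ωB97M-V/def2-TZVP one finds a barrier of 47.9 kcal/mol for the 4-nitrophenyl member and of 50.2 kcal/mol for the phenoxy member; the 4-nitrophenyl member's is the lower by 2.3 kcal/mol.

From M06-2X/def2-TZVP to ωB97M-V/def2-TZVP the 4-nitrophenyl member's barrier moves by -0.8 kcal/mol and the phenoxy member's by -0.7 kcal/mol; taken as the phenoxy member's barrier less the 4-nitrophenyl member's, the gap is +2.2 kcal/mol at M06-2X/def2-TZVP and +2.3 kcal/mol at ωB97M-V/def2-TZVP, a move of 0.1 kcal/mol.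

With 213 pairs of 178 reactions of this class counted, barriers move by 1.1 kcal/mol in the median, gaps by 0.1 kcal/mol, each taken without its sign; in eight of ten pairs the gap moves by 0.2 kcal/mol at most; of the 75 pairs whose gap is called at M06-2X/def2-TZVP, the order at ωB97M-V/def2-TZVP is the same in 65, the reverse in none and too close to call in 10; the count takes in this pair too.

Where a further pair of the class comes in, the gap at M06-2X/def2-TZVP carries over to ωB97M-V/def2-TZVP as it is, within 0.2 kcal/mol in eight cases of ten; against a gap's 0.1 kcal/mol, a barrier's own median move is 1.1 kcal/mol: twice as much or more; what is counted is what the change of level does to a pair's gap, not the error of either level.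

For this pair the gap's move is 0.1 kcal/mol: within the 0.2 kcal/mol that covers eight cases of ten; the pair's order holds: the 4-nitrophenyl member has the lower barrier at M06-2X/def2-TZVP and at ωB97M-V/def2-TZVP.

How often such an estimate holds was counted on some computed cases of the class; for further cases it may hold less often.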